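The forecaster could see the drawn structures, the bonds that change, the level, the medium and what was asked; it could see no number of the calculation. The step as drawn is `CCCC[N:3](C)C.C[CH2:4][Br:2]>>CCCC[N+:3](C)(C)[CH2:4]C.[Br-:2]`. The step drawn here, read from left to right, is a Menshutkin reaction (an amine with an alkyl halide). Partner A is `CCCC[N:3](C)C`, which bears N3, and partner B is `C[CH2:4][Br:2]`, which bears Br2 and C4. What can be read off the drawing? N3 carries two methyl groups and a butyl chain. C4 is a methylene carbon that bears a methyl group and Br2, so N3-C4 forms and C4-Br2 breaks in the same step. The product has a positive formal charge on N3, and Br2 leaves as bromide.

What should the saddle point look like from the structures alone? The forecaster reasoned that the lone pair of N3 would displace bromide from the backside of C4. It expected the nitrogen to be exposed and nucleophilic. The forecaster judged that a primary carbon with one methyl group would stay open to that approach. Bromide should be a good leaving group, and the polar medium should stabilize the separating charges. The forecaster argued that the methyl group on C4 and the alkyl groups on N3 would push the barrier up a little. It guessed a definite value for that barrier. The forecaster reasoned that charge separation along the path and products still uphill in electronic energy would make the transition state late. It pictured C4-Br2 clearly stretched beyond its normal length and N3-C4 still clearly longer than a finished single bond, and it guessed a value for each.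

What must be settled? The lengths of the two changing bonds come next, each against its proper yardstick. The calculation starts from C4-Br2 at 2.01 Å at the reactant end of the path. The optimised saddle point has C4-Br2 at 2.43 Å at the transition state. The forecast of 2.45 Å for C4-Br2 came out 0.02 Å too long, which counts as a hit. For the bond being made, the yardstick lies in the product, with N3-C4 at 1.53 Å at the product end of the path. The saddle point itself holds N3-C4 at 2.34 Å at the transition state. The forecast of 2.15 Å for N3-C4 came out 0.19 Å too short.

A distance alone leaves open how much of each bond is present at that point, and a measure is needed. Here by bond order is meant the Wiberg bond order in the IAO basis, by charge the IAO charge, at B3LYP-D3(BJ)/ma-def2-SVP (with p functions on hydrogen). The saddle point carries an N3-C4 bond order of 0.26 at the transition state and a C4-Br2 bond order of 0.52. N3-C4 has made 28% of its change in bond order, and C4-Br2 has made 45% of its change in bond order. The two forming and breaking bonds have made 36% of their change in bond order on average. The blind forecast that the transition state would be late does not hold: this is an early transition state.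

Which frontier pairing is the closer one? The gap from the HOMO of partner A to the LUMO of partner B at B3LYP-D3(BJ)/ma-def2-SVP (with p functions on hydrogen), 5.2 eV, is smaller than the gap from the HOMO of partner B to the LUMO of partner A at B3LYP-D3(BJ)/ma-def2-SVP (with p functions on hydrogen), 8.0 eV. And where has the charge gone by the saddle point? Partner A has given up 0.23 e of charge at the transition state, and partner B has taken up 0.23 e of charge at the transition state. The atom Br2 carries a charge of -0.17 e on Br2 at the reactant end of the path and then a charge of -0.58 e on Br2 at the transition state. On the nitrogen, the calculation has a charge of -0.25 e on N3 at the reactant end of the path and then a charge of -0.16 e on N3 at the transition state.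

Is there any stop along the way? The path has a single stage. That leaves the energies, and they need a stated convention: energies are given in electronic energy at ωB97M-V/def2-TZVP//B3LYP-D3(BJ)/ma-def2-SVP (with p functions on hydrogen) in a conductor-like polarizable continuum model of acetonitrile, unless something else is named, and a barrier is counted from the separated molecules; the geometries were optimised in that medium too. The overall step comes with a -26.2 kcal/mol reaction energy in electronic energy between the separate, relaxed molecules of the two sides at ωB97M-V/def2-TZVP//B3LYP-D3(BJ)/ma-def2-SVP (with p functions on hydrogen) in a conductor-like polarizable continuum model of acetonitrile. The forecaster's guess that the products would be uphill in electronic energy does not hold at this level. How high is the climb to the saddle point? The calculation assigns it a barrier in electronic energy above the separated molecules at ωB97M-V/def2-TZVP//B3LYP-D3(BJ)/ma-def2-SVP (with p functions on hydrogen) in a conductor-like polarizable continuum model of acetonitrile that comes to 11.6 kcal/mol. The blind forecast of 22.0 kcal/mol for the barrier in electronic energy above the separated molecules at ωB97M-V/def2-TZVP//B3LYP-D3(BJ)/ma-def2-SVP (with p functions on hydrogen) in a conductor-like polarizable continuum model of acetonitrile came out 10.4 kcal/mol too high.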